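Each reactant is a four-membered ring with one ketone carbonyl: `CO[C:9]1=[C:7](OC)[C@H:1](OC(F)(F)F)[C:3]1=O` for the trifluoromethoxy member and `COC(=O)O[C@@H:1]1[C:3](=O)[C:9](OC)=[C:7]1OC` for the methoxycarbonyloxy member. In both, C7 and C9 each carry a methoxy group and are joined by a double bond. C3 is the carbonyl carbon, and C1 carries one hydrogen and the group that differs. Nothing else in the two drawings differs. The bonds that change can be read off as well: C3-C1 breaks, C7-C1 rises to a double bond, C9-C7 drops to a single bond and C3-C9 rises to a double bond. The group that differs therefore sits directly on an atom that gives up a bond of the ring.

What could anyone say about the effect of this exchange before any energy is known? The forecaster reasoned that the oxygen on C1 should assist the opening through its lone pairs. It reasoned that the neighbouring carbonyl would attenuate the methoxycarbonyloxy oxygen and leave it appreciable donor character. The forecaster expected a much stronger attenuation in the trifluoromethoxy oxygen, with the trifluoromethyl group pulling electron density away. The forecaster reasoned that a poor donor would give less stabilisation to the stretched C3-C1 bond at the transition state. The forecaster concluded that the methoxycarbonyloxy member would have the lower barrier and that a definite gap would separate the two members.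

Barriers are counted from the minimum at the reactant end of the path; unless something else is named they are given in electronic energy, in the gas phase, at ωB97M-V/def2-TZVP//B3LYP-D3(BJ)/def2-SVP. The blind forecast that the methoxycarbonyloxy member would have the lower barrier holds: the barrier in electronic energy above the minimum at the reactant end of the path at ωB97M-V/def2-TZVP//B3LYP-D3(BJ)/def2-SVP in the gas phase for the trifluoromethoxy member, 31.4 kcal/mol, is higher than that for the methoxycarbonyloxy member, 29.9 kcal/mol. The blind forecast of 1.5 kcal/mol for the gap by which the methoxycarbonyloxy member would lie below the other, both barriers taken in electronic energy above the minimum at the reactant end of the path at ωB97M-V/def2-TZVP//B3LYP-D3(BJ)/def2-SVP in the gas phase, came out exactly right, which counts as a hit. Read from one member to the other, in the calculation, the barrier in electronic energy above the minimum at the reactant end of the path at ωB97M-V/def2-TZVP//B3LYP-D3(BJ)/def2-SVP in the gas phase of the trifluoromethoxy member lies 1.5 kcal/mol above that of the methoxycarbonyloxy member.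

Two barriers alone say nothing about the saddle points behind them, and a sceptic wants to look at those next. Bond orders are Wiberg bond orders in the IAO basis and charges are IAO charges, at B3LYP-D3(BJ)/def2-SVP. Where on the path does each saddle point stand? The transition state is late in both members.

Then the atom that carries the exchanged group has to be examined. C1 is one end of the bond that breaks. What charge does it have at the saddle point? The charge on C1 at the transition state of the trifluoromethoxy member, -0.06 e, is more positive than that at the transition state of the methoxycarbonyloxy member, -0.10 e.

The other end of that bond is C3, the carbonyl carbon, two bonds away from the oxygen of the varied group. The trifluoromethoxy member has a charge of 0.33 e on C3 at the transition state of the trifluoromethoxy member. The methoxycarbonyloxy member has a charge of 0.35 e on C3 at the transition state of the methoxycarbonyloxy member.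

A barrier is only one end of the question, and the open-chain products still have to be placed. Where does each step end? The reaction energy in electronic energy between the minima at the two ends of the path at ωB97M-V/def2-TZVP//B3LYP-D3(BJ)/def2-SVP in the gas phase for the trifluoromethoxy member, 22.9 kcal/mol, is higher than that for the methoxycarbonyloxy member, 18.3 kcal/mol.

One doubt remains: how much of all this hangs on the method applied to the energies? The trifluoromethoxy member shows a barrier for the trifluoromethoxy member of 27.1 kcal/mol in electronic energy above the minimum at the reactant end of the path at B3LYP-D3(BJ)/def2-SVP in the gas phase. The methoxycarbonyloxy member shows a barrier for the methoxycarbonyloxy member of 25.4 kcal/mol in electronic energy above the minimum at the reactant end of the path at B3LYP-D3(BJ)/def2-SVP in the gas phase.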